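Let us put on the board what the forecaster could see, and what it could not. It could see the two reactants, `C/[CH:1]=[C:2](/C)[C:7](N)=[CH2:6]` and `[H][H]`, and the product `C[CH2:1]/[C:2](C)=[C:7](\N)[CH3:6]`. It was told which bonds change, at which level and in which medium the answer was wanted, and what was asked. It saw no number of the calculation.

We read the drawn structures ourselves. C1-Ha forms and C6-Hb forms, while Ha-Hb breaks. C1-C2 drops to a single bond, C6-C7 drops to a single bond, and C7-C2 rises to a double bond. The six reacting atoms make a ring at the saddle point. C7 bears the amino group, C2 bears a methyl group and C1 bears another.

Now the reasoning toward the guesses. The forecaster reasoned that dihydrogen is a poor partner because its bond is strong. It expected the amino group and the methyl groups to push electron density into the diene, and it expected that push to polarise the transition state. That polarisation should, in the forecaster's view, take something off the barrier without making the step easy. The forecaster thought that the product side should be the more stable one because of the two new bonds from carbon to hydrogen. It expected Ha-Hb to be stretched only moderately and C1-Ha to remain long. On the look of the transition state, the forecaster guessed central.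

Then the calculation, geometry before energy. At the saddle point it gives 1.55 Å for C1-Ha and 1.49 Å for C6-Hb and 1.07 Å for Ha-Hb at the transition state. For what comes next we need a convention: by bond order is meant the Wiberg bond order in the IAO basis, by charge the IAO charge, at B3LYP-D3(BJ)/def2-SVP on the data set's geometries. On how much each bond has changed at the saddle point: C1-Ha has made 45% of its change in bond order at the transition state, C6-Hb has made 49% of its change in bond order, and Ha-Hb has made 57% of its change in bond order. Over the three of them, the three forming and breaking bonds have made 50% of their change in bond order on average. For the two new bonds to carbon, at the transition state, C6-Hb and C1-Ha are about equally far along. The carbon skeleton shows a bond order of 1.40 for C1-C2 at the transition state, a bond order of 1.27 for C7-C2 and a bond order of 1.32 for C6-C7. The two hydrogens carry -0.07 e on Ha and 0.04 e on Hb.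

Now we need energies, and a word on how they are counted: unless something else is named, an energy here is an electronic energy at B3LYP-D3/TZVP in the gas phase, and a barrier is counted from the separate reactants, each as the data set optimised it on its own. The energies are the RGD1 data set's own, at B3LYP-D3/TZVP; the set assigned the saddle point to this reaction with a trained classifier and reports no path followed from it at a DFT level; bond orders and charges are ours, at B3LYP-D3(BJ)/def2-SVP on the data set's geometries. For the climb the calculation gives a 50.4 kcal/mol barrier in electronic energy at B3LYP-D3/TZVP in the gas phase (above the separate reactants, each as the data set optimised it on its own). For the balance between the two sides it gives a reaction energy of -32.5 kcal/mol in electronic energy at B3LYP-D3/TZVP in the gas phase (between the molecules of the two sides, each as the data set optimised it on its own). For the way back it gives a reverse barrier of 82.9 kcal/mol in electronic energy at B3LYP-D3/TZVP in the gas phase (above the product as the data set optimised it on its own).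

We go through the guesses one by one. On the height of the barrier: the blind forecast of 40.0 kcal/mol for the barrier in electronic energy at B3LYP-D3/TZVP in the gas phase (above the separate reactants, each as the data set optimised it on its own) came out 10.4 kcal/mol too low. On the new bond at C1: the blind forecast of 1.55 Å for C1-Ha at the transition state came out exactly right, which counts as a hit. On the bond between the two hydrogens: the forecast of 1.05 Å for Ha-Hb came out 0.02 Å too short, which counts as a hit. On the look of the saddle point: the blind forecast that the transition state would be central holds: this is a central transition state.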